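`CS/[CH:9]=[CH:6]/[CH:4]=[CH2:5].C/[CH:2]=[CH:3]/C=O`

Start with the ring of reacting atoms, six of them at the saddle point, and read them off the reaction as drawn: C9, C6, C4, C5, C2 and C3 in `CS/[CH:9]=[CH:6]/[CH:4]=[CH2:5].C/[CH:2]=[CH:3]/C=O>>CS[C@@H:9]1[CH:6]=[CH:4][CH2:5][C@@H:2](C)[C@@H:3]1C=O`. As drawn, from left to right, this step is a Diels-Alder reaction.

What changes in the drawing? Two bonds form, C5-C2 and C9-C3, and you can see a six-membered ring in the product. C4-C6 rises to a double bond, while C5-C4, C6-C9 and C2-C3 each drop to a single bond. The methylthio group stays on C9, the methyl group on C2 and the formyl group on C3. With formyl as the reference group, the saddle point is endo, and it is also s-cis.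

Where were these structures found? The saddle point and the minima on both sides were optimised at B3LYP-D3(BJ)/def2-SVP, in the gas phase. Every other level in this account is a single point on those structures. Two questions are open. How high is the barrier at each level? And what is the reaction energy at each? Energies are given in electronic energy at B3LYP-D3(BJ)/def2-SVP in the gas phase and a barrier is counted from the separated molecules, unless something else is named.

What does each level do to the barrier? Take the levels by name, one after another, and begin with the shifts. Going from B3LYP-D3(BJ)/def2-SVP to B3LYP/def2-SVP//B3LYP-D3(BJ)/def2-SVP, in electronic energy in the gas phase, raises the barrier, counted from the separated molecules, by 12.0 kcal/mol. Next, going from B3LYP-D3(BJ)/def2-SVP to PBE0-D3(BJ)/def2-SVP//B3LYP-D3(BJ)/def2-SVP, in electronic energy in the gas phase, lowers the barrier, counted from the separated molecules, by 1.7 kcal/mol. Now you have one name with two basis sets. On the first of them, going from B3LYP-D3(BJ)/def2-SVP to M06-2X/6-31G(d)//B3LYP-D3(BJ)/def2-SVP, in electronic energy in the gas phase, raises the barrier, counted from the separated molecules, by 3.0 kcal/mol. On the second, going from B3LYP-D3(BJ)/def2-SVP to M06-2X/6-311+G(d,p)//B3LYP-D3(BJ)/def2-SVP, in electronic energy in the gas phase, raises the barrier, counted from the separated molecules, by 4.2 kcal/mol. To finish the series, going from B3LYP-D3(BJ)/def2-SVP to ωB97M-V/def2-TZVP//B3LYP-D3(BJ)/def2-SVP, in electronic energy in the gas phase, raises the barrier, counted from the separated molecules, by 7.5 kcal/mol.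

And the barriers themselves? Your starting point is a barrier of 8.2 kcal/mol at B3LYP-D3(BJ)/def2-SVP in the gas phase, in electronic energy, above the separated molecules. In the same order, next comes a barrier of 20.2 kcal/mol at B3LYP/def2-SVP//B3LYP-D3(BJ)/def2-SVP in the gas phase, in electronic energy, above the separated molecules. After it stands a barrier of 6.5 kcal/mol at PBE0-D3(BJ)/def2-SVP//B3LYP-D3(BJ)/def2-SVP in the gas phase, in electronic energy, above the separated molecules. The pair with one name has a barrier of 11.2 kcal/mol at M06-2X/6-31G(d)//B3LYP-D3(BJ)/def2-SVP in the gas phase, in electronic energy, above the separated molecules. Its partner has a barrier of 12.4 kcal/mol at M06-2X/6-311+G(d,p)//B3LYP-D3(BJ)/def2-SVP in the gas phase, in electronic energy, above the separated molecules. The series closes with a barrier of 15.7 kcal/mol at ωB97M-V/def2-TZVP//B3LYP-D3(BJ)/def2-SVP in the gas phase, in electronic energy, above the separated molecules.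

Now the reaction energies, in that order once again. You begin with a reaction energy of -39.2 kcal/mol at B3LYP-D3(BJ)/def2-SVP in the gas phase, in electronic energy, between the separate, relaxed molecules of the two sides. Next stands a reaction energy of -26.7 kcal/mol at B3LYP/def2-SVP//B3LYP-D3(BJ)/def2-SVP in the gas phase, in electronic energy, between the separate, relaxed molecules of the two sides. Then comes a reaction energy of -48.8 kcal/mol at PBE0-D3(BJ)/def2-SVP//B3LYP-D3(BJ)/def2-SVP in the gas phase, in electronic energy, between the separate, relaxed molecules of the two sides. The pair with one name has a reaction energy of -45.5 kcal/mol at M06-2X/6-31G(d)//B3LYP-D3(BJ)/def2-SVP in the gas phase, in electronic energy, between the separate, relaxed molecules of the two sides. Its partner has a reaction energy of -41.3 kcal/mol at M06-2X/6-311+G(d,p)//B3LYP-D3(BJ)/def2-SVP in the gas phase, in electronic energy, between the separate, relaxed molecules of the two sides. At the end of the series you find a reaction energy of -40.2 kcal/mol at ωB97M-V/def2-TZVP//B3LYP-D3(BJ)/def2-SVP in the gas phase, in electronic energy, between the separate, relaxed molecules of the two sides.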